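Which lactone comes from the lower barrier when this ketene meets this aldehyde, the trans or the cis? That is a fair question, and we can take it slowly, beginning with the drawings.

In the ketene `C[CH:4]=[C:1]=O`, C4 carries a methyl group and one hydrogen, and it is doubly bonded to C1, which carries the ketene oxygen. In the aldehyde `COC(=O)OC[CH:8]=[O:6]`, C8 carries one hydrogen and a methylene group, and that methylene leads through an oxygen to the methyl carbonate group. O6 is the carbonyl oxygen on C8.

Now read the whole change: `C[CH:4]=[C:1]=O.COC(=O)OC[CH:8]=[O:6]>>COC(=O)OC[C@@H:8]1[C@@H:4](C)[C:1](=O)[O:6]1`. C4-C8 is a new bond and C1-O6 is a new bond, while C4-C1 drops to a single bond and C8-O6 drops to a single bond. Each product is a lactone with a four-membered ring. Both paths make the same bonds, and they part by name: the trans lactone path ends at `COC(=O)OC[C@H]1OC(=O)[C@@H]1C`, and the cis lactone path ends at `COC(=O)OC[C@H]1OC(=O)[C@H]1C`.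

From these structures one would look to the methyl group on C4 and the methylene on C8. The forecaster reasoned that these two groups would lie on the same side of the forming ring on the cis lactone path and on opposite sides on the trans lactone path. It reasoned that a preference for keeping the two groups apart would decide the comparison. The forecaster expected that the trans lactone path would have the lower barrier.

A word on the numbers comes here: the level is ωB97M-V/def2-TZVP//B3LYP-D3(BJ)/def2-SVP in the gas phase and the energies are given in electronic energy, unless something else is named; a barrier is counted from the separated molecules. The blind forecast that the trans lactone path would have the lower barrier does not hold: the barrier in electronic energy above the separated molecules at ωB97M-V/def2-TZVP//B3LYP-D3(BJ)/def2-SVP in the gas phase on the cis lactone path, 21.9 kcal/mol, and that on the trans lactone path, 21.5 kcal/mol, are about the same.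

With the heights in hand, turn to the structures behind them. To follow the bonds we need one convention: bond orders are Wiberg bond orders in the IAO basis, at B3LYP-D3(BJ)/def2-SVP. Begin with the two forming bonds of the trans lactone, where the calculation has 2.23 Å for C4-C8 and 1.88 Å for C1-O6 at the transition state of the trans lactone path. How do those two bonds compare in their progress? At the transition state of the trans lactone path, C1-O6 and C4-C8 are about equally far along. Now take the same two bonds on the way to the cis lactone, where the optimised structure has 2.19 Å for C4-C8 and 1.90 Å for C1-O6 at the transition state of the cis lactone path. And their progress there? C4-C8 and C1-O6 are about equally far along at the transition state of the cis lactone path.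

Back to the question you asked. The barrier in electronic energy above the separated molecules at ωB97M-V/def2-TZVP//B3LYP-D3(BJ)/def2-SVP in the gas phase of the trans lactone path and that of the cis lactone path lie 0.4 kcal/mol apart, which counts as about the same. The trans lactone path and the cis lactone path lie too close to name a winner.

Next, set the two saddle points side by side, beginning with the new carbon-carbon bond: C4-C8 at the transition state of the trans lactone path, 2.23 Å, is longer than that bond at the transition state of the cis lactone path, 2.19 Å. The remaining comparison is brief: the two paths are about the same in the C1-O6 distance, the mean share of their change in bond order that the two forming bonds have made and the synchronicity, all at the transition state. As for where the saddle points sit along the way, the transition state is early in both paths.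

Past the saddle points lie the two lactones themselves, and here the two paths can be compared once more. The reaction energy in electronic energy between the separate, relaxed molecules of the two sides at ωB97M-V/def2-TZVP//B3LYP-D3(BJ)/def2-SVP in the gas phase on the cis lactone path, -34.8 kcal/mol, is higher than that on the trans lactone path, -36.1 kcal/mol. One further reading of the two barriers remains: the barrier in electronic energy above the separated molecules at B3LYP-D3(BJ)/def2-SVP in the gas phase on the cis lactone path, 18.1 kcal/mol, and that on the trans lactone path, 17.8 kcal/mol, are about the same.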